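`O=[C:2]=[CH:9]Br.C[Si](C)(C)OC[CH:8]=[O:1]`

Two bonds have to form, C9-C8 and C2-O1, and two double bonds give way: C9-C2 drops to a single bond, and C8-O1 drops to a single bond. The whole change, with labels on the reacting atoms, is `O=[C:2]=[CH:9]Br.C[Si](C)(C)OC[CH:8]=[O:1]>>C[Si](C)(C)OC[C@H:8]1[C@H:9](Br)[C:2](=O)[O:1]1`. One partner, `O=[C:2]=[CH:9]Br`, is bromoketene. Its central carbon, C2, carries a double bond to the unlabelled oxygen and a double bond to the end carbon, C9. C9 bears one bromine and one hydrogen. The other partner, `C[Si](C)(C)OC[CH:8]=[O:1]`, is an aldehyde. Its formyl carbon, C8, is double-bonded to O1 and bears one hydrogen. C8 is also bound to a methylene carbon, and that methylene carbon is bound to an ether oxygen, which is linked to a silicon atom with three methyl groups. The aldehyde is therefore also a trimethylsilyl ether, with its ether oxygen one carbon away from C8. The product, `C[Si](C)(C)OC[C@@H:8]1[O:1][C:2](=O)[C@H:9]1Br`, contains a four-membered ring made of three carbons and one oxygen, and this ring is a cyclic ester. Going round it, O1 is bound to C2, C2 to C9, C9 to C8, and C8 back to O1. C2 is now the carbonyl carbon of the ester and retains the unlabelled oxygen as its carbonyl oxygen, while O1 is the ring oxygen of the ester. The bromine stays on C9, which also retains its hydrogen. The methylene carbon with its trimethylsilyl ether stays on C8, which also retains its hydrogen, and the ether linkage itself is unchanged. C8 and C9 are neighbouring ring carbons, each carries four different groups, and each is drawn with a defined configuration. For this reaction's class there is a card, counted over 30 reactions that we computed ourselves; as drawn, each is a [2+2] cycloaddition of a ketene with a carbonyl compound to a beta-lactone, and each has a path that joins its two ends; all of them pair a monosubstituted ketene with an aliphatic aldehyde, vary in the group on the ketene's end carbon and in the group on the methylene carbon beside the formyl group, and have a halogen and a group bound through O, N, S or Se as their varied groups. At ωB97M-V/def2-TZVP//B3LYP-D3(BJ)/def2-SVP in the gas phase, all energies are electronic; a barrier counts from the separated molecules. Eight of ten barriers of the card lie between 10.9 kcal/mol and 19.7 kcal/mol; the median is 16.5 kcal/mol. The card's test on itself: each member is left out in turn and given the median of the others; the mean absolute error is 3.2 kcal/mol, and 40% of the estimates lie within two kcal/mol. This reaction's own estimate, made without it, is 16.7 kcal/mol. The barrier from the calculation itself is 15.8 kcal/mol. This barrier lies inside the span in which eight of ten of the card's barriers lie. The estimate missed by 0.9 kcal/mol, too high; that is smaller than the card's mean error of 3.2 kcal/mol. At the saddle point, C9-C8: between 2.22 Å and 2.50 Å in eight of ten of the card's reactions, 2.35 Å by the card's estimate, 2.19 Å in the calculation; C2-O1: between 1.63 Å and 1.90 Å in eight of ten of the card's reactions, 1.78 Å by the card's estimate, 1.90 Å in the calculation. By how far its bonds have changed, this is an early transition state.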